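Student: When the phenyl ring travels from oxygen to sulfur in this molecule, how far has each bond come at the top of the barrier, and how high is that barrier?

Tutor: Let us begin with the drawing and take it one piece at a time: `Clc1ccc([C:1](=[S:3])[O:9][c:8]2ccccc2)cc1>>Clc1ccc([C:1]([S:3][c:8]2ccccc2)=[O:9])cc1`. The step drawn here, read from left to right, is a 1,3 shift of an aryl group from oxygen to sulfur in O-aryl thiono compounds. On the left, C1 carries the para-chlorophenyl ring, a double bond to S3 and a single bond to O9, and O9 is joined to C8 of the phenyl ring. On the right, C8 sits on S3, and C1 still carries the same three neighbours. So C8-S3 forms and C8-O9 breaks. In the drawing, O9-C1 rises to a double bond and C1-S3 drops to a single bond.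

What does the structure look like at the saddle point? Take the two bonds at C8 and look at their end points. The path has a C8-O9 distance of 1.39 Å at the reactant end of the path and a C8-S3 distance of 1.78 Å at the product end of the path. Between those ends, the optimised structure has 2.29 Å for C8-S3 and 1.88 Å for C8-O9 at the transition state.

Lengths of two different bonds are hard to compare, so we turn to bond orders, and charges are IAO charges and bond orders are Wiberg bond orders in the IAO basis, at B3LYP-D3(BJ)/def2-SVP. The same structure has a C8-S3 bond order of 0.53 at the transition state and a C8-O9 bond order of 0.42. C8-S3 stands at 52% of its change in bond order, and C8-O9 stands at 55% of its change in bond order. C8-O9 and C8-S3 are about equally far along at the transition state. The saddle point is central, and the path has a single stage.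

What about the bonds to C1, which the ring never touches? There the calculation finds an O9-C1 bond order of 1.45 at the transition state and a C1-S3 bond order of 1.35.

How do electrons shift between the two atoms at the ends of the ring's route? O9 has a charge of -0.28 e on O9 at the reactant end of the path and a charge of -0.37 e on O9 at the transition state. S3 has a charge of -0.15 e on S3 at the reactant end of the path and a charge of -0.04 e on S3 at the transition state.

That leaves your second question, the height, and with it the energy of the whole step. For the energies, what follows is free energy (harmonic, 1 M) at B3LYP-D3(BJ)/def2-TZVP on geometries from B3LYP-D3(BJ)/def2-SVP in the gas phase, with each barrier counted from the reactant at its lowest located minimum, wherever nothing else is named. To reach the saddle point, the molecule has to clear a 38.9 kcal/mol barrier above the reactant at its lowest located minimum, in free energy (harmonic, 1 M) at B3LYP-D3(BJ)/def2-TZVP//B3LYP-D3(BJ)/def2-SVP in the gas phase. And where does the step end? It ends with a -12.8 kcal/mol reaction energy between the reactant and the product, each at its lowest located minimum, in free energy (harmonic, 1 M) at B3LYP-D3(BJ)/def2-TZVP//B3LYP-D3(BJ)/def2-SVP in the gas phase.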